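How far along its path does the saddle point lie in this step, `N#CC[N:2]=[N+:3]=[N-:1].CCC[CH:9]=[CH2:4]>>CCC[C@@H:9]1[N:1]=[N:3][N:2](CC#N)[CH2:4]1`, and where does that stand among steps of its class?

Let us begin with the bonds. Two have to be made: N2-C4, which joins one end of the azide to the terminal carbon of the alkene, and N1-C9, which joins the other end of the azide to the inner carbon of the alkene. No bond has to be broken outright; the other changes are changes of bond order. N2-N3 drops to a single bond, and C4-C9 drops to a single bond. N3-N1 is drawn as a double bond on both sides of the arrow.

As drawn, from left to right, this step is a 1,3-dipolar cycloaddition of an azide to an alkene.

Now take the two molecules in turn and look at what each one brings to the reacting atoms. The azide is a chain of three nitrogens, N2, N3 and N1, with N3 in the middle. As drawn, N3 carries a formal positive charge, N1 carries a formal negative charge, and N2 carries none. N2 is the one nitrogen bonded to carbon. It bears a cyanomethyl group: a methylene attached directly to N2, with the cyano group on that methylene. N3 and N1 bear no substituent at all.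

The alkene is a terminal one. C4 is its methylene end, with two hydrogens and nothing else. C9 bears one hydrogen and a propyl group. As drawn, then, the nitrogen with the cyanomethyl group meets the unsubstituted carbon, and the bare terminal nitrogen meets the carbon with the propyl group.

The product is a ring of five atoms, three nitrogens and two carbons, running C9, N1, N3, N2, C4 and back to C9. N1 and N3 are joined by a double bond, and N3 is joined to N2 by a single bond. N2 still bears the cyanomethyl group. C4 is now a ring methylene between N2 and C9, and C9 keeps its hydrogen and its propyl group and is drawn with a defined configuration. The formal charges of the azide are gone.

At the saddle point, the reacting atoms N2, N3, N1, C9 and C4 form a ring of five atoms. The calculation followed the path from that saddle point down to both ends.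

At B3LYP-D3(BJ)/def2-SVP in the gas phase: electronic energies, counted from the complex of the two partners; a bond's progress is the share made of its change in Wiberg bond order between the path's two ends. 16.9 kcal/mol up to the saddle point, -27.4 kcal/mol from end to end of the path. The saddle point in numbers: N2-C4 2.19 Å (bond order 0.32) and N1-C9 2.17 Å (bond order 0.34). 33%: so far, on the mean, the two forming bonds have come at the saddle point; over 434 steps of the class, computed alike, the median is 35%, and the middle eight tenths run from 26% to 39%: this step lies inside that span. Cut in two at their median reaction energy, -21.0 kcal/mol, these steps part so: the more downhill half has its saddle points at a median of 34%, the other half at 37%: in this class the bonds have come less far at the saddle points of the more downhill steps; this step is of the more downhill half. Its class beside two others computed alike, in the order of their median reaction energies; each gives that median and the median of how far the bonds have come at the saddle points: 258 steps of the kind a 1,3-dipolar cycloaddition of an azomethine ylide to an alkene: -43.0 kcal/mol, 27%; this step's own class, 434 steps: -21.0 kcal/mol, 35%; 382 steps of the kind an azide-tetrazole ring closure: +0.9 kcal/mol, 36%. At the more reliable ωB97M-V/def2-TZVP the median reaction energy for the azide-tetrazole ring closure would be about -5 kcal/mol in place of +0.9 kcal/mol, so over half of the steps counted for it are downhill, not uphill.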